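Start with what sits on the reacting atoms in the drawing: `C[N+:6]([CH-:1][C:3](C1OCCO1)=[CH2:2])=[CH2:7]>>C[N:6]1[CH:1]=[C:3](C2OCCO2)[CH2:2][CH2:7]1`. The step drawn here, read from left to right, is a 1,5-electrocyclisation of a C-vinyl azomethine ylide. On the left stands `[CH2:2]=[C:3]([CH-:1][N+:6](=[CH2:7])C)C1OCCO1`. N6 carries a methyl group and a formal positive charge, and it is double-bonded to C7, a methylene end. C1, single-bonded to N6, has one hydrogen and the formal negative charge. C3, next to C1, has no hydrogen; it bears a cyclic acetal group and is double-bonded to C2, another methylene end. The acetal group is a five-membered ring with two oxygens, attached through the carbon that lies between those oxygens. On the right stands `C[N:6]1[CH:1]=[C:3](C2OCCO2)[CH2:2][CH2:7]1`, a molecule with no formal charges. It has a second five-membered ring, this one with a single nitrogen, and the methyl group is on that nitrogen. Going round this ring from the nitrogen, the atoms are N6, C1, C3, C2 and C7. The new bond is C7-C2, which joins the two methylene ends and closes the ring. N6-C7 drops to a single bond. C3-C2 drops to a single bond as well. C1-C3 rises to a double bond, and the acetal group sits on its C3 end.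

By reaction energy is meant the difference between the reactant and the product, each at its lowest located minimum; both levels are run on one set of geometries, from B3LYP-D3(BJ)/def2-SVP; the comparison is of electronic energies in the gas phase. The reaction energy of this step is -41.8 kcal/mol at M06-2X/def2-TZVP, -45.8 kcal/mol at ωB97M-V/def2-TZVP, a shift of -4.0 kcal/mol. Within the class, over 124 counted steps, shifts run from -4.4 kcal/mol to -2.1 kcal/mol in eight cases of ten, with a median of -3.5 kcal/mol; this step, one of those counted, lies inside that span. Given a further step of the class, its reaction energy at M06-2X/def2-TZVP less 3.5 kcal/mol stands for the one at ωB97M-V/def2-TZVP, usually to within 1.4 kcal/mol, as far as that span reaches from the median; what the margin covers is the shift's spread among the counted steps, not the error of either level. On this step: -41.8 kcal/mol less 3.5 kcal/mol gives -45.3 kcal/mol; at ωB97M-V/def2-TZVP the calculation gives -45.8 kcal/mol, a gap of 0.5 kcal/mol, inside the margin.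

How often such an estimate holds was counted on some computed cases of the class; for further cases it may hold less often.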